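I start with the drawings. The reactant `C[C:6]1=[CH:3][C@@H:2](c2ccncc2)[O:1]1` holds a four-membered ring with one oxygen in it. Around the ring run O1, C2, C3 and C6. C6 carries a methyl group and has a double bond to C3. C2 is the saturated ring carbon, and it is bonded to O1. That carbon bears the one group that varies: 4-pyridyl here, cyclopropyl in `CC1=C[C@@H](C2CC2)O1`. The change sits directly on an atom that loses a bond.

What has to happen? The ring opens. O1-C2 breaks. O1-C6 rises to a double bond, C3-C2 rises to a double bond, and C6-C3 drops to a single bond. The first member ends as `CC(=O)/C=C/c1ccncc1`, the second as `CC(=O)/C=C/C1CC1`.

Now the forecaster's reasoning from these structures. The forecaster reasoned that C2 would flatten as the new double bond develops. The forecaster pictured some positive and radical character collecting on C2. A group able to delocalize that developing orbital should help the transition state. The 4-pyridyl group was expected to conjugate directly with the forming alkene and to spread radical character over its ring. The cyclopropyl group should also help through its bent ring bonds, but its conjugation was expected to be weaker. The forecaster concluded that the 4-pyridyl member would have the lower barrier and guessed a size for the gap.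

I need energies now. Unless something else is named, an energy here is an electronic energy at ωB97M-V/def2-TZVP on geometries from B3LYP-D3(BJ)/def2-SVP in the gas phase, and a barrier is counted from the reactant at its lowest located minimum. As to the order of the two members, the blind forecast that the 4-pyridyl member would have the lower barrier does not hold: the barrier in electronic energy above the reactant at its lowest located minimum at ωB97M-V/def2-TZVP//B3LYP-D3(BJ)/def2-SVP in the gas phase for the 4-pyridyl member, 23.8 kcal/mol, is higher than that for the cyclopropyl member, 22.5 kcal/mol. The blind forecast of 2.0 kcal/mol for the gap by which the 4-pyridyl member would lie below the other, both barriers taken in electronic energy above the reactant at its lowest located minimum at ωB97M-V/def2-TZVP//B3LYP-D3(BJ)/def2-SVP in the gas phase, came out 3.3 kcal/mol too large. Stepping from one member to the other, the barrier in electronic energy above the reactant at its lowest located minimum at ωB97M-V/def2-TZVP//B3LYP-D3(BJ)/def2-SVP in the gas phase of the cyclopropyl member lies 1.3 kcal/mol below that of the 4-pyridyl member.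

Next, the two transition states. By bond order is meant the Wiberg bond order in the IAO basis, at B3LYP-D3(BJ)/def2-SVP. I go to the bond on the carbon that carries the group. In the optimised structures, O1-C2 at the transition state of the 4-pyridyl member, 1.97 Å, and that bond at the transition state of the cyclopropyl member, 1.98 Å, are about the same. Where does each saddle point sit on its path? The transition state is central in both members.

Then I go to the end of the step, the two open products. The reaction energy in electronic energy between the separate, relaxed molecules of the two sides at ωB97M-V/def2-TZVP//B3LYP-D3(BJ)/def2-SVP in the gas phase for the 4-pyridyl member, -25.9 kcal/mol, and that for the cyclopropyl member, -25.5 kcal/mol, are about the same.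

I finish at the level of the geometries themselves. The barrier in electronic energy above the reactant at its lowest located minimum at B3LYP-D3(BJ)/def2-SVP in the gas phase for the 4-pyridyl member, 19.9 kcal/mol, and that for the cyclopropyl member, 19.8 kcal/mol, are about the same.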